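`CO/[CH:1]=[CH:8]\[CH:2]=[CH2:5].N#C/[CH:9]=[CH:4]/Cl>>CO[C@@H:1]1[CH:8]=[CH:2][CH2:5][C@H:4](Cl)[C@H:9]1C#N`

`CC(=O)O/[CH:1]=[CH:8]\[CH:2]=[CH2:5].N#C/[CH:9]=[CH:4]/Cl>>CC(=O)O[C@H:1]1[CH:8]=[CH:2][CH2:5][C@@H:4](Cl)[C@@H:9]1C#N`

The two reactions drawn here belong to one class: read from left to right, each is a Diels-Alder reaction.

The single change between the two structures is the group on C1: a methoxy group in the methoxy member, an acetoxy group in the acetoxy member. Each group is bonded through an oxygen atom, and C1 is an atom that gains a bond. All other atoms are drawn alike in both members. The diene in each is a chain of four carbons, C1, C8, C2 and C5, with double bonds C8-C1 and C5-C2; C5 is a methylene end, and across C8-C1 the oxygen stands cis to C2. The partner is the same molecule in both members: an alkene, C4-C9, with chlorine on C4 and a cyano group on C9, these two drawn trans. Two bonds form, C5-C4 and C1-C9, and no bond breaks. C8-C1, C5-C2 and C4-C9 each drop to a single bond, and C2-C8 rises to a double bond. Each product is a cyclohexene, a ring of six carbons whose double bond is C2-C8. In it C5 is a methylene group, C4 bears the chlorine, C9 the cyano group, and C1 the methoxy or acetoxy group of its member.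

Two barriers that lie 1.0 kcal/mol or less apart count as too close to call; for either member a barrier is the height above the separated molecules; every barrier below is an electronic energy at B3LYP-D3(BJ)/def2-SVP; the energies in both media rest on the geometries optimised in the gas phase.

In the gas phase one finds a barrier of 13.7 kcal/mol for the methoxy member and of 14.0 kcal/mol for the acetoxy member; with 0.3 kcal/mol between the two, the barriers are too close to call.

In a conductor-like polarizable continuum model of acetonitrile the calculation gives 13.8 kcal/mol for the methoxy member and 15.1 kcal/mol for the acetoxy member; the methoxy member's is the lower by 1.3 kcal/mol.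

Going from the gas phase to the conductor-like model of acetonitrile, the barrier of the methoxy member moves by +0.1 kcal/mol, that of the acetoxy member by +1.1 kcal/mol: the gap (the acetoxy member's barrier less the methoxy member's) goes from +0.3 kcal/mol to +1.3 kcal/mol and so moves by 1.0 kcal/mol.

For the 3,459 pairs counted in this class, which 3,704 reactions make up, barriers move by 0.8 kcal/mol in the median, gaps by 0.4 kcal/mol, each taken without its sign; in eight of ten pairs the gap moves by 1.0 kcal/mol at most; 2,014 of the pairs have a gap that is called in the gas phase: in the conductor-like model of acetonitrile the order is kept in 1,714 of these, turned round in 3 and too close to call in 297; the count holds this pair too.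

When a further pair of the class is taken up, the estimate of the gap in the conductor-like model of acetonitrile is the gap in the gas phase, to within 1.0 kcal/mol in eight cases of ten; a single barrier is another matter: its median move, 0.8 kcal/mol, is at least twice the gap's, 0.4 kcal/mol; the 1.0 kcal/mol comes from the spread of the gaps' moves and holds nothing of the error of the continuum model.

Here the gap moves by 1.0 kcal/mol and so lies within the 1.0 kcal/mol that eight of ten keep; too close to call in the gas phase, the pair's order is called in the conductor-like model of acetonitrile: the methoxy member has the lower barrier.

How often such an estimate holds was counted on some computed cases of the class; for further cases it may hold less often.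

Outside that comparison, on the same geometries, the more reliable ωB97M-V/def2-TZVP gives gas-phase barriers of 20.9 kcal/mol for the methoxy member and 21.2 kcal/mol for the acetoxy member.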